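The question is this: by which paths can one dipole and one alkene join into a ring, what barrier does each path have, and what tells their transition states apart?

The dipole is `C/[N+:6]([CH2-:5])=[CH:1]/[C:3](C)=O`. Its C1 carries the acetyl group, whose carbonyl carbon is C3; N6 carries a methyl group, and C5 is a bare methylene end. The alkene is `C/[CH:10]=[CH:9]/CO`. Its C10 carries a methyl group, its C9 carries a hydroxymethyl group, and the double bond is trans. Two bonds form on every path, both from the ends of the dipole, C1 and C5, to the two alkene carbons, and C9-C10 and C1-N6 each drop to a single bond. Each product holds a ring of five atoms with one nitrogen. The nitrogen keeps its methyl group in all four products, and the acetyl group stays on its ring carbon.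

The fork has two branches. Paths 4 and 3 join C1 to C9 and C5 to C10, which puts the hydroxymethyl group beside the acetyl-bearing carbon. Path 4 gives `C[C:3](=O)[C@H:1]1[C@H:9](CO)[C@@H:10](C)[CH2:5][N:6]1C` and path 3 gives `C[C:3](=[O:8])[C@@H:1]1[C@H:9](CO)[C@@H:10](C)[CH2:5][N:6]1C`, two products that differ in configuration at C1. Paths 1 and 2 join C1 to C10 and C5 to C9, which puts the methyl group there. Path 1 gives `C[C:3](=[O:8])[C@H:1]1[C@H:10](C)[C@@H:9](CO)[CH2:5][N:6]1C` and path 2 gives `C[C:3](=O)[C@@H:1]1[C@H:10](C)[C@@H:9](CO)[CH2:5][N:6]1C`, and these two also differ in configuration at C1. The shape of the transition state supplies the remaining names: paths 1 and 3 are endo, paths 2 and 4 are exo, with the methyl group on the alkene as the reference group, and in all four the acetyl carbonyl group is s-cis to the reacting C1-N6 double bond.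

The forecaster reasoned that the order of the barriers would be decided by whether the hydroxyl of the hydroxymethyl group could reach the acetyl oxygen in the transition state. The forecaster expected that path 3 would have the lowest barrier because that contact would be closest there. Path 1 should come next because its hydroxyl would bend across at a longer reach. Path 4 should keep only a weak contact, and path 2 should have no contact and the highest barrier.

What follows is electronic energy at ωB97M-V/def2-TZVP on geometries from B3LYP-D3(BJ)/def2-SVP in the gas phase, with each barrier counted from the separated molecules, wherever nothing else is named. The blind forecast that the barriers would rise in the order path 3, path 1, path 4 and path 2 does not hold: in rising order of the barrier in electronic energy above the separated molecules at ωB97M-V/def2-TZVP//B3LYP-D3(BJ)/def2-SVP in the gas phase: path 1, 2.9 kcal/mol; path 3, 4.6 kcal/mol; path 4, 6.1 kcal/mol, and path 2, 6.5 kcal/mol, about the same.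

Set the two endo paths side by side. Path 1 is favoured over path 3, of the paths computed, and the barrier in electronic energy above the separated molecules at ωB97M-V/def2-TZVP//B3LYP-D3(BJ)/def2-SVP in the gas phase of path 3 lies 1.7 kcal/mol above that of path 1. Paths 1 and 4 differ both in the atoms joined and in shape: the barrier in electronic energy above the separated molecules at ωB97M-V/def2-TZVP//B3LYP-D3(BJ)/def2-SVP in the gas phase of path 1 lies 3.2 kcal/mol below that of path 4. The whole series covers a range of 3.6 kcal/mol between the lowest and the highest value of the barrier in electronic energy above the separated molecules at ωB97M-V/def2-TZVP//B3LYP-D3(BJ)/def2-SVP in the gas phase in the series.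

What tells the transition states apart can be asked of the two forming bonds. The bond orders are of Wiberg's kind, in the IAO basis, at B3LYP-D3(BJ)/def2-SVP. The transition state is early in all four paths.

Start with path 4. C1-C9 has covered 25% of the way to its product bond order at the transition state of path 4, while C5-C10 has covered 39% of the way to its product bond order. On average the two forming bonds stand at 32% of their change in bond order.

Path 1 makes its new bonds at the other pairing of atoms. C1-C10 has covered 22% of the way to its product bond order at the transition state of path 1, and C5-C9 has covered 42% of the way to its product bond order. On average the two forming bonds stand at 32% of their change in bond order.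

Path 2 joins the same atoms as path 1. C1-C10 has covered 21% of the way to its product bond order at the transition state of path 2, and C5-C9 has covered 45% of the way to its product bond order. On average the two forming bonds stand at 33% of their change in bond order.

Path 3 joins the same atoms as path 4. C1-C9 has covered 21% of the way to its product bond order at the transition state of path 3, and C5-C10 has covered 47% of the way to its product bond order. On average the two forming bonds stand at 34% of their change in bond order.

The balance between the two forming bonds has its own measure in each transition state. In rising order of the synchronicity at the transition state: path 3, 0.61, and path 2, 0.63, about the same; path 1, 0.69; path 4, 0.78.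

Now the reaction energies. In rising order of the reaction energy in electronic energy between the separate, relaxed molecules of the two sides at ωB97M-V/def2-TZVP//B3LYP-D3(BJ)/def2-SVP in the gas phase: path 1, -59.3 kcal/mol, and path 3, -59.0 kcal/mol, about the same; path 4, -56.0 kcal/mol, and path 2, -55.5 kcal/mol, about the same. Does the reaction energy go along with the barrier here? Among the four paths, in every pair that differs in both, the lower barrier in electronic energy above the separated molecules at ωB97M-V/def2-TZVP//B3LYP-D3(BJ)/def2-SVP in the gas phase goes with the lower reaction energy between the separate, relaxed molecules of the two sides; in one further pair the barrier differs though the reaction energy does not.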